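Read the groups off the drawing of the step, `C/[N:9]=[N+:8](\C)[N-:4]C(=O)C(F)(F)F.C1C[CH:7]=[CH:6]O1>>C[N:9]1[N:8](C)[N:4](C(=O)C(F)(F)F)[C@@H:6]2OCC[C@H:7]12`. On the dipole, N4 carries the trifluoroacetyl group and a negative charge, N8 in the middle carries a methyl group and a positive charge, and N9 at the other end carries a methyl group. The alkene is a five-membered ring with one oxygen in it. C6 is bonded to that oxygen, and C7 is bonded to a ring methylene group.

The step drawn here, read from left to right, is a 1,3-dipolar cycloaddition of an azimine to an alkene.

The reaction makes two new bonds, N9-C7 and N4-C6. C7-C6 drops to a single bond, and N9-N8 drops to a single bond. The product, `C[N:9]1[C@H:7]2CCO[C@H:6]2[N:4](C(=O)C(F)(F)F)[N:8]1C`, has a new five-membered ring of three nitrogens and two carbons, fused to the oxygen ring. The transition state is endo: the rest of the alkene's ring points to the side of N8, the middle atom of the dipole.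

The forecaster reasoned that the ring oxygen would make this alkene a nucleophile. It reasoned that the trifluoroacetyl group and the positive middle nitrogen would make the dipole an electrophile. The forecaster concluded that the barrier should be low. It expected the methyl groups and the trifluoroacetyl group to add some cost to that barrier. The forecaster thought that trading two pi bonds for two sigma bonds should release a lot of energy. It reasoned that three neighbouring nitrogens in the new ring and the lost delocalisation of the dipole should give some of that back. A clear release of energy, short of an extreme one, was expected.

What follows is electronic energy at ωB97M-V/def2-TZVP on geometries from B3LYP-D3(BJ)/def2-SVP in the gas phase wherever nothing else is named, with each barrier counted from the separated molecules. This step has a barrier in electronic energy above the separated molecules at ωB97M-V/def2-TZVP//B3LYP-D3(BJ)/def2-SVP in the gas phase that comes to 13.0 kcal/mol. The blind forecast of 13.0 kcal/mol for the barrier in electronic energy above the separated molecules at ωB97M-V/def2-TZVP//B3LYP-D3(BJ)/def2-SVP in the gas phase is exactly the calculated value and counts as a hit.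

Now the level of theory. Keeping the structures of the saddle point and of the minima on both sides as B3LYP-D3(BJ)/def2-SVP gave them, the barrier in electronic energy above the separated molecules in the gas phase is 3.0 kcal/mol at B3LYP-D3(BJ)/def2-SVP, 9.9 kcal/mol at B3LYP-D3(BJ)/def2-TZVP, 13.3 kcal/mol at ωB97X-D/def2-TZVP and 13.0 kcal/mol at ωB97M-V/def2-TZVP. Taken one at a time, in electronic energy in the gas phase, the change from B3LYP-D3(BJ)/def2-SVP to B3LYP-D3(BJ)/def2-TZVP//B3LYP-D3(BJ)/def2-SVP raises the barrier, counted from the separated molecules, by 6.9 kcal/mol. Likewise, in electronic energy in the gas phase, the change from B3LYP-D3(BJ)/def2-SVP to ωB97X-D/def2-TZVP//B3LYP-D3(BJ)/def2-SVP raises the barrier, counted from the separated molecules, by 10.3 kcal/mol.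

Solvent comes last. Going from the gas phase to a conductor-like polarizable continuum model of toluene at B3LYP-D3(BJ)/def2-SVP, in electronic energy, raises the barrier, counted from the separated molecules, by 2.1 kcal/mol. Staying with that solvent, going from the gas phase to the SMD (solvation model based on density) continuum model of toluene at B3LYP-D3(BJ)/def2-SVP, in electronic energy, raises the barrier, counted from the separated molecules, by 1.4 kcal/mol. Moving to the other solvent, going from the gas phase to a conductor-like polarizable continuum model of acetonitrile at B3LYP-D3(BJ)/def2-SVP, in electronic energy, raises the barrier, counted from the separated molecules, by 3.6 kcal/mol. In the same way, going from the gas phase to the SMD (solvation model based on density) continuum model of acetonitrile at B3LYP-D3(BJ)/def2-SVP, in electronic energy, raises the barrier, counted from the separated molecules, by 3.1 kcal/mol.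

That leaves where the step leads. The path has a reaction energy in electronic energy between the minima at the two ends of the path at ωB97M-V/def2-TZVP//B3LYP-D3(BJ)/def2-SVP in the gas phase that comes to -32.1 kcal/mol. The same path also has a reaction energy in electronic energy between the minima at the two ends of the path at B3LYP-D3(BJ)/def2-SVP in the gas phase that comes to -29.0 kcal/mol. The two sides show a reaction energy in electronic energy between the separate, relaxed molecules of the two sides at ωB97M-V/def2-TZVP//B3LYP-D3(BJ)/def2-SVP in the gas phase that comes to -44.5 kcal/mol. The blind forecast of -30.0 kcal/mol for the reaction energy in electronic energy between the separate, relaxed molecules of the two sides at ωB97M-V/def2-TZVP//B3LYP-D3(BJ)/def2-SVP in the gas phase lies 14.5 kcal/mol over the calculated value.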